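On seeing the structures, the forecaster thought of a single molecule rearranging. The step as drawn is `C[O:6][CH2:4][C@@H:3]1O[CH2:9]1>>C[O:6][CH2:9]O[CH:3]=[CH2:4]`. In the reactant, C3 belongs to a ring of three atoms that also holds C9 and the ring oxygen. Outside that ring, C3 carries the methylene C4, and C4 carries the methoxy oxygen O6. In the product, the former ring oxygen is bound to C3 and C9, C9 is bound to O6, and C3 and C4 are joined by a double bond. The drawn ring is gone, and the product is an open chain that runs from the terminal methylene C4 through C3, the oxygen and C9 to O6 and its methyl group. The methyl group stays on O6 on both sides of the drawing, and the ring oxygen keeps both of its carbon partners. Read from the labels, O6-C9 forms, C3-C9 breaks, O6-C4 breaks, and C4-C3 rises to a double bond in the same step. The methoxy oxygen thus changes its carbon partner from C4 to C9.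

The forecaster reasoned that this change would amount to a shift of the alkoxy group across the carbon skeleton, coupled to opening of the ring. It reasoned that the methoxy oxygen would act as the migrating nucleophile. Its lone pairs should reach C9 while O6 would still be loosely bound to C4. The forecaster expected a costly step because a strong carbon-carbon bond and a carbon-oxygen bond would have to break in one event with no solvent or charge stabilization to help. The forecaster judged that this heavy reorganisation of bonds would keep the transition state central. The forecaster pictured O6 between the two carbons at that point. O6-C4 should be stretched there, and the incoming O6-C9 contact should be slightly longer.

The height of the step is the question to take up now. What follows is electronic energy at ωB97M-V/def2-TZVP on geometries from B3LYP-D3(BJ)/def2-SVP in the gas phase wherever nothing else is named, with each barrier counted from the minimum at the reactant end of the path. In the calculation, with the saddle point and the minima on both sides kept as optimised at B3LYP-D3(BJ)/def2-SVP, the barrier in electronic energy above the minimum at the reactant end of the path in the gas phase comes to 73.3 kcal/mol at B3LYP-D3(BJ)/def2-SVP, 82.2 kcal/mol at M06-2X/def2-TZVP and 77.8 kcal/mol at ωB97M-V/def2-TZVP. The blind forecast of 58.0 kcal/mol for the barrier in electronic energy above the minimum at the reactant end of the path at ωB97M-V/def2-TZVP//B3LYP-D3(BJ)/def2-SVP in the gas phase was 19.8 kcal/mol too low. For the step as a whole, the calculation adds a reaction energy in electronic energy between the minima at the two ends of the path at ωB97M-V/def2-TZVP//B3LYP-D3(BJ)/def2-SVP in the gas phase that comes to -9.9 kcal/mol.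

The geometry comes next, beginning with the bond that forms. The optimised structure has an O6-C9 distance of 2.12 Å at the transition state. As to that contact, the forecast of 2.05 Å for O6-C9 was 0.07 Å too short, which counts as a hit. The other end of the path holds an O6-C9 distance of 1.38 Å at the product end of the path. The bond that O6 leaves appears as an O6-C4 distance of 1.41 Å at the reactant end of the path, and then as an O6-C4 distance of 1.54 Å at the transition state. The forecast of 1.95 Å for O6-C4 was 0.41 Å too long. The ring bond appears as a C3-C9 distance of 1.47 Å at the reactant end of the path, and then as a C3-C9 distance of 2.21 Å at the transition state. The saddle point itself is characterised by its motion. The structure has a single imaginary frequency of 372i cm-1. That motion divides among the bonds: O6-C9 makes up 59% of the stretching of the three forming and breaking bonds in the imaginary mode, C3-C9 makes up 22% of the stretching of the three forming and breaking bonds in the imaginary mode, and O6-C4 makes up 19% of the stretching of the three forming and breaking bonds in the imaginary mode. The reacting atoms form a ring of four atoms at the transition state.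

How far each bond has come needs a scale: charges are IAO charges and bond orders are Wiberg bond orders in the IAO basis, at B3LYP-D3(BJ)/def2-SVP. Charges trace the same stretch of the path. The series opens with C9 with a charge of -0.06 e at the reactant end of the path and continues with C9 with a charge of 0.12 e at the transition state. The other end of the ring bond gives C3 with a charge of 0.05 e at the reactant end of the path and C3 with a charge of -0.29 e at the transition state. The side-chain methylene gives C4 with a charge of -0.05 e at the reactant end of the path and C4 with a charge of -0.09 e at the transition state. The methoxy oxygen completes the set, with O6 with a charge of -0.38 e at the reactant end of the path and O6 with a charge of -0.37 e at the transition state.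

The bonds themselves remain. The optimised structure has an O6-C9 bond order of 0.30 and a C4-C3 bond order of 1.21. The bond order of C3-C9 at the transition state, 0.22, is smaller than that of O6-C4, 0.76. On the same scale, O6-C9 has made 29% of its change in bond order at the transition state, C3-C9 has made 78% of its change in bond order, and O6-C4 has made 23% of its change in bond order. At the transition state, C3-C9 is further along than O6-C9, and at the transition state, O6-C4 is less advanced than C3-C9. As for the sequence, along the path C3-C9 changes before O6-C9, and along the path C3-C9 changes before O6-C4. Seen whole, the path runs in one stage. The three forming and breaking bonds have made 43% of their change in bond order on average at the transition state, and the structure has a synchronicity of 0.60 at the transition state. The blind forecast that the transition state would be central holds: this is a central transition state.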